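`CO[C@@H:5]1[CH:3]=[C:8](c2ccncc2)[C:7]1=O`

Which bonds have to be made and broken among C3, C5, C7 and C8 in `CO[C@@H:5]1[CH:3]=[C:8](c2ccncc2)[C:7]1=O>>CO/[CH:5]=[CH:3]/[C:8](c1ccncc1)=[C:7]=O`? As drawn, from left to right, this step is an electrocyclic ring opening of a cyclobutenone to a vinylketene. Start with the one bond that breaks: C7-C5 breaks, and it is a ring bond. No pair of atoms that stands apart in the reactant gets joined, and you can check that by reading the labels on both sides. The other three changes are changes of order between atoms that stay bonded.

What does the reactant look like? Four carbons make up its ring: C5, C3, C8 and C7 in that sequence around the ring, with C7 bonded back to C5. C7 is the carbonyl carbon, double-bonded to oxygen. C8 carries a pyridine ring, joined through the carbon opposite the ring nitrogen, and it is double-bonded to C3. C3 carries a hydrogen. C5 is the stereocentre: it carries a methoxy group and a hydrogen, and it is the one ring atom with four single bonds.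

What happens to the remaining three bonds? C7-C8 rises to a double bond. C3-C5 rises to a double bond. C8-C3 drops to a single bond. And what is new in the product? You now have an open chain. C7 is a ketene carbon, bearing C8 and its oxygen alone. Across the C3-C5 double bond, drawn trans, the methoxy group on C5 stands opposite C8, and the stereocentre at C5 is gone.

Counted from the reactant at its lowest located minimum: electronic energies, gas phase, geometries from B3LYP-D3(BJ)/def2-SVP throughout. This step's barrier is 21.5 kcal/mol at B3LYP/def2-SVP and 20.9 kcal/mol at B3LYP-D3(BJ)/def2-SVP: it moves by -0.6 kcal/mol. Among the 578 steps of its class computed alike the median move is -0.5 kcal/mol; between -1.3 kcal/mol and +0.1 kcal/mol lie eight of ten: this step lies inside that span. Between B3LYP/def2-SVP and B3LYP-D3(BJ)/def2-SVP the class's median move is small, -0.5 kcal/mol: on a next step of this class computed alike it is the allowance that counts: 0.8 kcal/mol around the barrier at B3LYP/def2-SVP with the median added, as in eight of ten or more of these steps. Held against this step: the sum, 21.0 kcal/mol, lies 0.1 kcal/mol from the barrier at B3LYP-D3(BJ)/def2-SVP, 20.9 kcal/mol: inside the allowance.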